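Which groups sit on the reacting atoms? The reaction as drawn shows them: `COC(=O)[C:6]#[N+:9][N-:4]C.C[C:3]#[C:7]C(F)F>>COC(=O)[c:6]1[n:9][n:4](C)[c:7](C(F)F)[c:3]1C`. C6 carries the ester group, and its neighbour N9 links it to N4, which carries a methyl group. On the other partner, C3 carries a methyl group and C7 a difluoromethyl group. As drawn, from left to right, this step is a 1,3-dipolar cycloaddition of a nitrile imine to an alkyne.

What must be made? The labels name it: C6-C3 forms and N4-C7 forms, two new bonds in all. The drawn product has C6, N9, N4, C7 and C3 in a five-membered ring, with C7 beside N4 and C3 beside C6.

Can a barrier be read from this drawing? It cannot. A height has to come from a calculation, and a calculation has a level. The saddle point and the minima on both sides were optimised at B3LYP-D3(BJ)/def2-SVP in the gas phase, and at the saddle point the reacting atoms form a ring of five atoms. Every other level here is a single point on those structures.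

Two questions stay open. How high is the barrier at the geometry's own level? And how far does that number differ from level to level, with the structures kept? Before any number, the terms have to be fixed. What follows is electronic energy at B3LYP-D3(BJ)/def2-SVP in the gas phase, with each barrier counted from the complex of the two partners, wherever nothing else is named.

The levels have to be asked one at a time. Start with the dispersion term taken off and the basis set kept. From B3LYP-D3(BJ)/def2-SVP to B3LYP/def2-SVP//B3LYP-D3(BJ)/def2-SVP the barrier, counted from the complex of the two partners, rises by 2.3 kcal/mol; both barriers are in electronic energy in the gas phase. Next, the basis set is exchanged and the functional kept. From B3LYP-D3(BJ)/def2-SVP to B3LYP-D3(BJ)/6-31G(d)//B3LYP-D3(BJ)/def2-SVP the barrier, counted from the complex of the two partners, falls by 1.6 kcal/mol; both barriers are in electronic energy in the gas phase. Now both the functional and the basis set are exchanged. From B3LYP-D3(BJ)/def2-SVP to M06-2X/6-311+G(d,p)//B3LYP-D3(BJ)/def2-SVP the barrier, counted from the complex of the two partners, rises by 2.0 kcal/mol; both barriers are in electronic energy in the gas phase. Back on the geometry's own basis set, a different functional comes in. From B3LYP-D3(BJ)/def2-SVP to PBE0-D3(BJ)/def2-SVP//B3LYP-D3(BJ)/def2-SVP the barrier, counted from the complex of the two partners, moves by 0.6 kcal/mol: the two values count as about the same; both barriers are in electronic energy in the gas phase. A further functional on that same basis set remains. From B3LYP-D3(BJ)/def2-SVP to ωB97X-D/def2-SVP//B3LYP-D3(BJ)/def2-SVP the barrier, counted from the complex of the two partners, rises by 2.1 kcal/mol; both barriers are in electronic energy in the gas phase.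

A shift alone leaves the height open. What is the barrier itself at each of these levels, taken in the same order?

Keeping the structures of the saddle point and of the minima on both sides as B3LYP-D3(BJ)/def2-SVP gave them, the barrier in electronic energy above the complex of the two partners in the gas phase is 10.5 kcal/mol at B3LYP-D3(BJ)/def2-SVP, 12.8 kcal/mol at B3LYP/def2-SVP, 8.9 kcal/mol at B3LYP-D3(BJ)/6-31G(d), 12.5 kcal/mol at M06-2X/6-311+G(d,p), 9.9 kcal/mol at PBE0-D3(BJ)/def2-SVP and 12.6 kcal/mol at ωB97X-D/def2-SVP.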